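`C/[C:1](=[S+:3]/[CH2-:9])[CH3:8]`

A: Start with the groups. C1 carries two methyl groups, one of them C8, and it is double-bonded to S3, which bears a formal positive charge. On the other side of S3 sits C9, a methylene end with a formal negative charge. H8 is one of the three hydrogens on C8.

B: Draw the whole step, please.

A: `C/[C:1](=[S+:3]/[CH2-:9])[CH3:8]>>C[C:1]([S:3][CH3:9])=[CH2:8]`

A: As drawn, from left to right, this step is a 1,4-shift of a hydrogen in a thiocarbonyl ylide, from an alkyl group on one ylide carbon to the other ylide carbon, giving a vinyl sulfide.

B: Which bonds have to change?

A: H8-C9 forms and H8-C8 breaks. C8-C1 rises to a double bond and C1-S3 drops to a single bond. In the drawn product both formal charges are gone, and C9 is a methyl group on S3.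

B: What would one expect for the position of H8 from those structures alone?

A: The forecaster reasoned that a large driving force and a strongly basic C9 would keep H8 close to C8 and clearly farther from C9.

B: And for the height of the climb?

A: The forecaster argued that the weakly acidic hydrogens on C8 would resist the transfer, and it reasoned that a strongly nucleophilic C9 close by would ease it.

B: How would you compare the progress of the two bonds?

A: A word on terms: by bond order is meant the Wiberg bond order in the IAO basis, by charge the IAO charge, at B3LYP-D3(BJ)/def2-SVP. The forecaster concluded that H8-C8 would be further along than H8-C9.

B: Then go to the transition state. What are the two distances there?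

A: The optimised saddle point has 1.61 Å for H8-C9 and 1.32 Å for H8-C8 at the transition state. The ends of the path have H8-C8 measuring 1.11 Å at the reactant end of the path and H8-C9 measuring 1.10 Å at the product end of the path.

B: How do those compare with the forecast?

A: The blind forecast of 1.33 Å for H8-C8 at the transition state came out 0.01 Å too long, which counts as a hit. For the forming bond, the forecast of 1.48 Å for H8-C9 came out 0.13 Å too short.

B: How far has each bond come in terms of order?

A: The saddle point carries H8-C8 with a bond order of 0.58 and H8-C9 with a bond order of 0.37. H8-C8 has covered 39% of the way to its product bond order, and H8-C9 has covered 37% of the way to its product bond order. The pair shows a synchronicity of 0.98 at the transition state. The blind forecast that H8-C8 would be further along than H8-C9 at the transition state does not hold: at the transition state, H8-C8 and H8-C9 are about equally far along.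

B: What about the heavy-atom bonds?

A: The same structure has C8-C1 with a bond order of 1.33 at the transition state and C1-S3 with a bond order of 1.32.

B: Where does that place the saddle point between reactant and product?

A: On average the two forming and breaking bonds stand at 38% of their change in bond order. The saddle point is early, and the path runs in one stage.

B: How high is it, then?

A: For energies, energies are given in electronic energy at ωB97M-V/def2-TZVP//B3LYP-D3(BJ)/def2-SVP in the gas phase, unless something else is named, and a barrier is counted from the reactant at its lowest located minimum. The calculation gives a barrier in electronic energy above the reactant at its lowest located minimum at ωB97M-V/def2-TZVP//B3LYP-D3(BJ)/def2-SVP in the gas phase that comes to 19.0 kcal/mol. The blind forecast of 20.0 kcal/mol for the barrier in electronic energy above the reactant at its lowest located minimum at ωB97M-V/def2-TZVP//B3LYP-D3(BJ)/def2-SVP in the gas phase came out 1.0 kcal/mol too high, which counts as a hit.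

B: Does a continuum medium change the picture?

A: For acetonitrile, going from the gas phase to the SMD (solvation model based on density) continuum model of acetonitrile at B3LYP-D3(BJ)/def2-SVP, in electronic energy, moves the barrier, counted from the reactant at its lowest located minimum, by 0.7 kcal/mol, which counts as about the same.

B: And where does the step end?

A: It ends at the vinyl sulfide, with a reaction energy of -37.7 kcal/mol in electronic energy between the separate, relaxed molecules of the two sides at ωB97M-V/def2-TZVP//B3LYP-D3(BJ)/def2-SVP in the gas phase.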